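`C[CH2:2][C:7](=O)NC(N)[C:1](O)=[O:3]`

The amide carbon C7 carries a carbonyl oxygen, the amide nitrogen and an ethyl group bound through its methylene carbon C2. C1 is the carboxylic acid carbon, with a hydroxyl group beside its carbonyl oxygen O3, and it is joined to the amine-bearing carbon next to the amide nitrogen. The reaction as drawn is `C[CH2:2][C:7](=O)NC(N)[C:1](O)=[O:3]>>C[CH2:2][C:1]1(O)C(N)N[C:7](=O)[O:3]1`. The product holds a five-membered ring. In this step C2-C7 breaks, C2-C1 forms and C7-O3 forms, while C1-O3 drops to a single bond.

From the structures one would expect O3 to close onto C7 first since the short chain would hold the two atoms near each other. The forecaster reasoned that this closure should pyramidalise C7 and weaken C2-C7. Only then should C2 slide across to C1, and that shift should break C2-C7 and form C2-C1 as one motion. The path should thus run in two recognisable stages through a single saddle point. The forecaster expected a very high barrier because the migrating ethyl group would offer no lone pair or pi system to bridge C7 and C1. The transition state should sit late with the ring largely formed.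

Unless something else is named, an energy here is an electronic energy at B3LYP-D3(BJ)/def2-SVP in the gas phase, and a barrier is counted from the minimum at the reactant end of the path. By bond order is meant the Wiberg bond order in the IAO basis, by charge the IAO charge. The bonds to follow are C2-C1, C7-O3 and C2-C7. On the climb, at 25% of the stretch of the path in which the bonds change the electronic energy at B3LYP-D3(BJ)/def2-SVP in the gas phase is 69.1 kcal/mol above the minimum at the reactant end of the path, with C2-C1 at 2.18 Å (bond order 0.14), C7-O3 at 2.20 Å (0.09), C2-C7 at 1.97 Å (0.64).

Where does the transition state lie? The transition state comes at 46% of the stretch of the path in which the bonds change. For the height of this saddle point, the calculation gives an 88.3 kcal/mol barrier in electronic energy above the minimum at the reactant end of the path at ωB97M-V/def2-TZVP//B3LYP-D3(BJ)/def2-SVP in the gas phase. Beside it stands an 88.9 kcal/mol barrier in electronic energy above the minimum at the reactant end of the path at B3LYP-D3(BJ)/def2-SVP in the gas phase. The blind forecast of 58.0 kcal/mol for the barrier in electronic energy above the minimum at the reactant end of the path at B3LYP-D3(BJ)/def2-SVP in the gas phase was 30.9 kcal/mol too low. Regarding its place on the path, the blind forecast that the transition state would be late does not hold: judged by how far the bond changes have come at the transition state, 49% on average (under 40% early, over 60% late), the transition state is central; the per cent of the stretch says where it lies on the way, which is another measure.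

Do the bonds change together or one after the other? Along the path C2-C7 changes before C7-O3. The guess that O3 would close onto C7 before C2-C7 broke therefore does not hold. The blind forecast that C7-O3 would change before C2-C1 along the path is one that the numbers lean against: they put C2-C1 ahead, though not by enough on every measure for a firm call. For the form of the profile, the forecast that the path would run in two stages does not hold: the path has a single stage.

Back to C2-C1 and C7-O3 on the far side of the saddle point: at 98% of the stretch of the path in which the bonds change the electronic energy at B3LYP-D3(BJ)/def2-SVP in the gas phase is 33.2 kcal/mol above the minimum at the reactant end of the path, with C2-C1 at 1.57 Å (bond order 0.95), C7-O3 at 1.52 Å (0.84), C2-C7 at 2.51 Å (0.01). At 98% of that stretch the path is not yet at its end: the energy there lies 33.9 kcal/mol above the minimum at the product end of the path. For the whole step the calculation finds a reaction energy in electronic energy between the minima at the two ends of the path at B3LYP-D3(BJ)/def2-SVP in the gas phase that comes to -0.7 kcal/mol.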